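`Fc1cccc([C@@H:2]2[CH:8]=[C:9](C(F)(F)F)[O:4]2)c1`

Two groups flank the ring oxygen O4 in `Fc1cccc([C@@H:2]2[CH:8]=[C:9](C(F)(F)F)[O:4]2)c1`: a fluorophenyl group on C2, which also keeps one hydrogen, and a trifluoromethyl group on C9. The ring of this molecule has four atoms, three carbons and one oxygen. The remaining ring carbon, C8, carries one hydrogen and is joined to C9 by the drawn double bond, while C2 is the saturated ring carbon. The whole change reads `Fc1cccc([C@@H:2]2[CH:8]=[C:9](C(F)(F)F)[O:4]2)c1>>Fc1cccc(/[CH:2]=[CH:8]/[C:9](C(F)(F)F)=[O:4])c1`. As drawn, from left to right, this step is a four-electron ring opening of a 2H-oxete.

Setting the two sides against each other, one bond breaks, O4-C2, and no new bond joins atoms that were apart. The rest of the change lies in the bonds already present: C9-C8 drops to a single bond, O4-C9 rises to a double bond and C8-C2 rises to a double bond. The product is an open chain, a ketone with the trifluoromethyl group on its carbonyl carbon C9 and the fluorophenyl group on the far end of the carbon-carbon double bond. Both groups stay on their carbons throughout. Several questions are open. How far apart do O4 and C2 move on the way to the saddle point? Does the shift of the double bonds keep pace with the cleavage, or does one bond run ahead of the others? Does charge gather on O4 as its bond to C2 stretches? How high is the climb, and where does the path end?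

The optimised structures give the stretch: the bond starts from an O4-C2 distance of 1.48 Å at the reactant end of the path, and the saddle point has an O4-C2 distance of 1.98 Å at the transition state. By bond order is meant the Wiberg bond order in the IAO basis, by charge the IAO charge, at B3LYP-D3(BJ)/def2-SVP. The same structure carries an O4-C2 bond order of 0.49 at the transition state, and O4-C2 stands at 50% of its change in bond order. Around the breaking bond, the ring atoms show an O4-C9 bond order of 1.32, a C8-C2 bond order of 1.16 and a C9-C8 bond order of 1.54. For the charges, the oxygen goes from -0.37 e on O4 at the reactant end of the path to -0.43 e on O4 at the transition state, and its partner goes from 0.11 e on C2 at the reactant end of the path to 0.09 e on C2 at the transition state. The saddle point is central, and the path runs in one stage.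

The height of the climb comes next. What follows is electronic energy with zero-point energy at ωB97M-V/def2-TZVP on geometries from B3LYP-D3(BJ)/def2-SVP in the gas phase wherever nothing else is named, with each barrier counted from the minimum at the reactant end of the path. The calculation gives an 18.7 kcal/mol barrier in electronic energy with zero-point energy above the minimum at the reactant end of the path at ωB97M-V/def2-TZVP//B3LYP-D3(BJ)/def2-SVP in the gas phase. What does a continuum medium do to the height? Going from the gas phase to the SMD (solvation model based on density) continuum model of acetonitrile at B3LYP-D3(BJ)/def2-SVP, in electronic energy, lowers the barrier, counted from the reactant at its lowest located minimum, by 2.0 kcal/mol. The far end of the path remains, and the step closes with a reaction energy of -27.4 kcal/mol in electronic energy with zero-point energy between the minima at the two ends of the path at ωB97M-V/def2-TZVP//B3LYP-D3(BJ)/def2-SVP in the gas phase.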